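The question is which bonds change in the step `N[O:3][C:9](=[O:7])/[CH:4]=[CH:1]/N>>N[O:3][CH:1](N)[CH:4]=[C:9]=[O:7]`, by how much its barrier is corrected, and what margin to keep on a further step of its class. On C1 of the reactant `N/[CH:1]=[CH:4]/[C:9](=[O:7])[O:3]N` sit an amino group and a hydrogen; its neighbour C4 bears a hydrogen and links C1, through the drawn double bond C4-C1, to C9; C9 carries the carbonyl oxygen O7 and the oxygen O3, and O3 bears a further amino group. This step is classed by the bonds that change in it: a carbon-oxygen bond forms, a carbon-oxygen bond breaks, a carbon-carbon single bond becomes a double bond and a carbon-carbon double bond becomes a single bond; the other members are steps that start from one molecule, taken from two public data sets and computed anew, that share this pattern. Of a structure only the changing bonds, and which of them have an atom in common, decide on membership; 10 non-hydrogen atoms is the largest member's size. The reactant is an open chain with no ring, and C9 is its carbonyl carbon. O3 is the atom shared by the bond that breaks and the bond that forms: the C9-O3 bond breaks, and the C1-O3 bond forms at the carbon that bears the amino group. Along the carbon chain, C4-C1 drops to a single bond and C9-C4 rises to a double bond. At the saddle point four of the five labelled atoms, C1, C4, C9 and O3, form a ring, and O7 lies outside it. The product `N[O:3][CH:1](N)[CH:4]=[C:9]=[O:7]` is a ketene: C9 now carries double bonds to C4 and to O7, and C1 is a saturated carbon bearing a hydrogen, the amino group and O3. Measured from the minimum at the reactant end of the path, the two barriers share one level, B3LYP-D3(BJ)/def2-SVP in the gas phase, which also gave geometries and harmonic frequencies; in this class one molecule passes through the saddle point. To the electronic barrier is added the change in zero-point energy, the energy that a molecule's vibrations keep even at absolute zero. This step's barrier: 45.9 kcal/mol in electronic energy, 45.0 kcal/mol with zero-point energy; the correction is -0.9 kcal/mol. In the 284 steps counted for this class the median correction is -2.5 kcal/mol, four in five from -3.2 kcal/mol to -1.6 kcal/mol; this step's correction lies over that range. With 2.5 kcal/mol taken off, the electronic barrier met the barrier with zero-point energy within 0.9 kcal/mol in at least four of five counted steps; the same serves for a further step of the class. Applied here the rule yields 43.4 kcal/mol, the calculation 45.0 kcal/mol; that leaves 1.6 kcal/mol, which is outside the margin.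

How often such an estimate holds was counted on some computed cases of the class; for further cases it may hold less often.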